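`CC[C:4]#[N+:3][CH2-:1].FC(F)(F)[C:9]1=[CH:6]CCC1`

The partner shared by both reactions is `CC[C:4]#[N+:3][CH2-:1]`: an ethyl group sits on C4, N3 stands next to C4, and C1 is a methylene end bonded to N3. The other partner is a five-membered ring with one double bond, C9 to C6. It is drawn as `FC(F)(F)[C:9]1=[CH:6]CCC1` in the trifluoromethyl member and as `FC(F)[C:9]1=[CH:6]CCC1` in the difluoromethyl member. C6 carries a hydrogen, and C9 carries the group that varies. One fluorine of the trifluoromethyl group is replaced by a hydrogen in the difluoromethyl member, and nothing else in the two reactions differs.

Where does this change sit relative to the reacting atoms? The reaction as drawn is `CC[C:4]#[N+:3][CH2-:1].FC(F)(F)[C:9]1=[CH:6]CCC1>>CC[C:4]1=[N:3][CH2:1][C@H:6]2CCC[C@@:9]12C(F)(F)F`. C4-C9 forms and C1-C6 forms, so a new ring closes through N3. The varied group stands on C9, an atom that gains a bond, and C6, the carbon of the other new bond, is next to C9.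

What does the change do to the barrier? Unless the sentence names something else, read every energy as electronic energy at ωB97M-V/def2-TZVP on geometries from B3LYP-D3(BJ)/def2-SVP in the gas phase and every barrier as measured from the separated molecules. For this pair, from the trifluoromethyl member to the difluoromethyl member the barrier in electronic energy above the separated molecules at ωB97M-V/def2-TZVP//B3LYP-D3(BJ)/def2-SVP in the gas phase goes up by 1.5 kcal/mol, from 2.2 kcal/mol to 3.7 kcal/mol.

What do the two new bonds look like at each transition state, taking C4-C9, at the carbon with the varied group, as the bond to watch? The bond orders are of Wiberg's kind, in the IAO basis, at B3LYP-D3(BJ)/def2-SVP. C1-C6 at the transition state of the trifluoromethyl member, 2.54 Å, is longer than C4-C9, 2.47 Å, and at the transition state of the trifluoromethyl member, C1-C6 and C4-C9 are about equally far along. Turning to the other member, C1-C6 at the transition state of the difluoromethyl member, 2.55 Å, is longer than C4-C9, 2.45 Å, and at the transition state of the difluoromethyl member, C1-C6 and C4-C9 are about equally far along.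

How do the two structures compare directly? Set side by side, the two members are about the same in the C4-C9 distance, the C1-C6 distance, the share of its change in bond order that C4-C9 has made and the share of its change in bond order that C1-C6 has made, all at the transition state.

Where on the path do these saddle points stand? In the calculation, the transition state is early in both members.

Where does the step end? The reaction energy in electronic energy between the separate, relaxed molecules of the two sides at ωB97M-V/def2-TZVP//B3LYP-D3(BJ)/def2-SVP in the gas phase for the difluoromethyl member, -79.6 kcal/mol, is higher than that for the trifluoromethyl member, -80.7 kcal/mol.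

And the barriers at the level used for the geometries? The barrier in electronic energy above the separated molecules at B3LYP-D3(BJ)/def2-SVP in the gas phase for the trifluoromethyl member, -1.6 kcal/mol, is lower than that for the difluoromethyl member, -0.2 kcal/mol.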